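`C[CH:7]([C:1]#[C:5][NH2:3])[CH2:9]N`

Question: how does the shift of the aminomethyl carbon C9 from C7 to C1 in `C[CH:7]([C:1]#[C:5][NH2:3])[CH2:9]N` run along its path, where does the transition state lie, and how high is the barrier?

Start with what the drawing shows. C7 is a saturated carbon that carries a methyl group, one hydrogen, the aminomethyl carbon C9 and the alkyne carbon C1. C1 is triply bonded to C5, and C5 bears the amino nitrogen N3. In the product `C/[CH:7]=[C:1](\[C-:5]=[NH2+:3])[CH2:9]N` the aminomethyl group sits on C1. The C9-C1 bond forms and the C7-C9 bond breaks. C7-C1 rises to a double bond, and so does N3-C5, while the C1-C5 triple bond drops to a single bond. C5 is drawn with a formal negative charge and N3 with a formal positive one. The atoms C7, C9 and C1 make up a three-membered ring at the transition state, while the change at N3-C5 lies outside that ring.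

A forecaster who saw only the structures expected a costly step. The forecaster reasoned that a product with separated charges and no surrounding medium to support them should lie well above the neutral reactant. It reasoned that the barrier would have to cover that difference and the price of the bridged arrangement as well. The forecaster thought that an alkyl group would be a poor migrator. It reasoned that the amino group on C5 should help the moving carbon to settle on C1. The forecaster pictured C9 bridged between its old and new partner in a single three-centre arrangement, so that the two bonds would change together. With the product so costly, the transition state was expected to be late. The forecaster expected one continuous stage through one saddle point.

Now the path itself, from the reactant end. Two conventions are needed: the level is B3LYP-D3(BJ)/def2-SVP in the gas phase and the energies are given in electronic energy, unless something else is named; a barrier is counted from the minimum at the reactant end of the path. Further, the bond orders are of Wiberg's kind, in the IAO basis and the charges are IAO charges.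

The thing to look at on the way up is the position of C9 between its two partners. In the calculation, at 27% of the stretch of the path in which the bonds change the electronic energy at B3LYP-D3(BJ)/def2-SVP in the gas phase is 48.9 kcal/mol above the minimum at the reactant end of the path, with C9-C1 at 2.21 Å (bond order 0.08), C7-C9 at 1.98 Å (0.70).

Where is the top? The computed path passes over a 67.8 kcal/mol barrier in electronic energy above the minimum at the reactant end of the path at B3LYP-D3(BJ)/def2-SVP in the gas phase. A single-point energy on the same geometries yields a 73.5 kcal/mol barrier in electronic energy above the minimum at the reactant end of the path at ωB97M-V/def2-TZVP//B3LYP-D3(BJ)/def2-SVP in the gas phase. On the height, the blind forecast of 55.0 kcal/mol for the barrier in electronic energy above the minimum at the reactant end of the path at B3LYP-D3(BJ)/def2-SVP in the gas phase came out 12.8 kcal/mol too low.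

The place of the saddle point on the path comes next, and the transition state lies at 60% of the stretch of the path in which the bonds change. The blind forecast that the transition state would be late does not hold: judged by how far the bond changes have come, the transition state is central.

Beyond the top the same two distances are again what to look at. On the product side, at 74% of the stretch of the path in which the bonds change the electronic energy at B3LYP-D3(BJ)/def2-SVP in the gas phase is 62.9 kcal/mol above the minimum at the reactant end of the path, with C9-C1 at 1.79 Å (bond order 0.68), C7-C9 at 2.26 Å (0.18).

Do the two bonds move as a pair? C7-C9 reaches half of its change at 50% of the stretch of the path in which the bonds change, and C9-C1 reaches half of its change at 64% of that stretch. As for the sequence, the blind forecast that the two bonds would change together along the path is one that the numbers lean against: they put the breaking of C7-C9 ahead, though not by enough on every measure for a firm call.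

What remains is the shape of the whole path: the forecast that the path would run in one stage holds: along the path the bonds change in one stage.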